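`CC(C)(C)[N+:8](=[CH2:9])[O-:5].FC(F)(F)[CH:2]=[CH2:1]`

Two bonds have to be made, C9-C2 and O5-C1, and we start by writing the reaction on the board so that both stand in front of us: `CC(C)(C)[N+:8](=[CH2:9])[O-:5].FC(F)(F)[CH:2]=[CH2:1]>>CC(C)(C)[N:8]1[CH2:9][C@@H:2](C(F)(F)F)[CH2:1][O:5]1`. As drawn, from left to right, this step is a 1,3-dipolar cycloaddition of a nitrone to an alkene. As for breaking, no bond is drawn as cut in two. C9-N8 drops to a single bond, and C2-C1 drops to a single bond.

Let us read the partners. On the left stands `[CH2:9]=[N+:8]([O-:5])C(C)(C)C`. Its chain of three atoms runs C9, N8, O5: N8 carries the tert-butyl group, a formal positive charge and a double bond to the methylene carbon C9, and it is singly bonded to O5, which carries a formal negative charge. On the right stands `[CH2:1]=[CH:2]C(F)(F)F`, where C2 bears the trifluoromethyl group and a double bond to the methylene carbon C1. In the drawn product, `CC(C)(C)[N:8]1[CH2:9][C@@H:2](C(F)(F)F)[CH2:1][O:5]1`, the atoms N8, C9, C2, C1 and O5 make a ring of five atoms, the formal charges are gone, and N8 and O5 are neighbours in that ring. The transition state we follow is the exo one.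

We fix our conventions on the board: unless something else is named, an energy here is an electronic energy at B3LYP-D3(BJ)/def2-SVP in the gas phase and a barrier is counted from the complex of the two partners. Charges are IAO charges and bond orders are Wiberg bond orders in the IAO basis.

Now we look at the two pairs of atoms, C9 and C2, O5 and C1. At 26% of the stretch of the path in which the bonds change, the electronic energy at B3LYP-D3(BJ)/def2-SVP in the gas phase is 6.6 kcal/mol above the complex of the two partners, with C9-C2 at 2.55 Å (bond order 0.12), O5-C1 at 2.32 Å (0.15).

Where does the transition state lie? The transition state comes at 55% of the stretch of the path in which the bonds change. Is that early, central or late by the bond orders? Early or late is judged here by the bond orders: on average the two forming bonds have come 40% of their way at the transition state (early under 40%, late over 60%), which makes it central; the place on the way, in per cent of the stretch, is a second measure. How high does it stand? The calculation finds an 11.6 kcal/mol barrier at B3LYP-D3(BJ)/def2-SVP in the gas phase, in electronic energy, above the complex of the two partners. Beside it we write a 14.6 kcal/mol barrier at ωB97M-V/def2-TZVP//B3LYP-D3(BJ)/def2-SVP in the gas phase, in electronic energy, above the complex of the two partners.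

Do O5-C1 and C9-C2 change together, or one after the other? Along the path O5-C1 and C9-C2 change together. Where does each of them reach the midpoint of its change? O5-C1 reaches half of its change at 61% of the stretch of the path in which the bonds change, and C9-C2 reaches half of its change at 62% of that stretch. And how do the two compare at the transition state? O5-C1 and C9-C2 are about equally far along at the transition state. The path runs in one stage.

We go on along the path and look at C9-C2 and O5-C1 once more. At 97% of the stretch of the path in which the bonds change, the electronic energy at B3LYP-D3(BJ)/def2-SVP in the gas phase is 13.8 kcal/mol below the complex of the two partners, with C9-C2 at 1.65 Å (bond order 0.90), O5-C1 at 1.56 Å (0.88). The point at 97% of that stretch is not the path's end: its energy stands 9.5 kcal/mol above the minimum at the product end of the path. The step has a reaction energy of -23.3 kcal/mol at B3LYP-D3(BJ)/def2-SVP in the gas phase, in electronic energy, between the minima at the two ends of the path.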